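I start with what is drawn. Here is the step: `C[N:5](C)C.C[C@@H:7]([CH3:2])[Cl:6]>>C[NH+:5](C)C.C[CH:7]=[CH2:2].[Cl-:6]`

N5 carries three methyl groups and nothing else. C7 carries Cl6, one hydrogen, an unlabelled methyl group and C2. C2 is a methyl carbon, and H2 is one of its three hydrogens. So the nitrogen sits on one molecule, while the chlorine and H2 sit on neighbouring carbons of the other. On the right side, the former H2 stands on N5, and N5 bears a positive formal charge. Cl6 stands alone with a negative formal charge. C2 and C7 are joined by a double bond.

As drawn, from left to right, this step is an E2 elimination from an alkyl halide with an amine as the base.

I write down what must change. N5-H2 forms. H2-C2 breaks. C7-Cl6 breaks. C2-C7 rises to a double bond. That makes one new bond and two lost ones. H2 is the atom that changes partner. The three methyl groups on N5 stay as they are in the drawing, and so does the unlabelled methyl group on C7.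

Now I fix the footing for the numbers. Here, energies are given in electronic energy at B3LYP-D3(BJ)/ma-def2-SVP (with p functions on hydrogen) in a conductor-like polarizable continuum model of acetonitrile, unless something else is named, and a barrier is counted from the complex of the two partners; the geometries were optimised in that medium too. Also, bond orders are Wiberg bond orders in the IAO basis.

I walk the path from the reactant end. I keep my eye on N5-H2, H2-C2 and C7-Cl6. In the calculation, 23% into the stretch of the path in which the bonds change, the electronic energy at B3LYP-D3(BJ)/ma-def2-SVP (with p functions on hydrogen) in a conductor-like polarizable continuum model of acetonitrile stands at 8.7 kcal/mol above the complex of the two partners; N5-H2 is 1.89 Å long (bond order 0.08), H2-C2 is 1.12 Å long (0.82), C7-Cl6 is 2.18 Å long (0.69).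

Next comes the top of the climb. Where does the transition state lie? The transition state comes at 58% of the stretch of the path in which the bonds change. How far have the bond changes come at that point? Judged by how far the bond changes have come at the transition state, 48% on average (under 40% early, over 60% late), the transition state is central; the per cent of the stretch says where it lies on the way, which is another measure. And how high does it stand? The calculation gives a barrier in electronic energy above the complex of the two partners at B3LYP-D3(BJ)/ma-def2-SVP (with p functions on hydrogen) in a conductor-like polarizable continuum model of acetonitrile that comes to 15.8 kcal/mol. Beside it I set a barrier in electronic energy above the complex of the two partners at ωB97M-V/def2-TZVP//B3LYP-D3(BJ)/ma-def2-SVP (with p functions on hydrogen) in a conductor-like polarizable continuum model of acetonitrile that comes to 27.8 kcal/mol.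

I note the shape of the whole thing. The path runs in one stage.

Now the timing. Do H2-C2 and N5-H2 move as a pair? Along the path H2-C2 and N5-H2 change together. And how does N5-H2 stand against C7-Cl6? Along the path N5-H2 lags behind C7-Cl6. At the saddle point itself, which of those two has come further? At the transition state, C7-Cl6 is further along than N5-H2.

I go on toward the product side. H2 is the atom to watch here, with its bonds to N5 and C2. In the computed path, 76% into the stretch of the path in which the bonds change, the electronic energy at B3LYP-D3(BJ)/ma-def2-SVP (with p functions on hydrogen) in a conductor-like polarizable continuum model of acetonitrile stands at 3.0 kcal/mol above the complex of the two partners; N5-H2 is 1.06 Å long (bond order 0.73), H2-C2 is 1.75 Å long (0.12), C7-Cl6 is 2.68 Å long (0.07).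

The point at 76% of that stretch is not the path's end: its energy stands 13.2 kcal/mol above the minimum at the product end of the path. The step as a whole has a reaction energy in electronic energy between the minima at the two ends of the path at B3LYP-D3(BJ)/ma-def2-SVP (with p functions on hydrogen) in a conductor-like polarizable continuum model of acetonitrile that comes to -10.2 kcal/mol. On the same geometries the more reliable ωB97M-V/def2-TZVP gives this step a reaction energy of -1.8 kcal/mol.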